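I begin with the drawing: `O=C([O-])c1ccc(-n2nc([S@+:4](c3c(Cl)cccc3Cl)[O-:2])c3ccccc32)cc1.[CH3:9][Br:6]>>O=C([O-])c1ccc(-n2nc([S@+:4](c3c(Cl)cccc3Cl)[O:2][CH3:9])c3ccccc32)cc1.[Br-:6]`. I read the reacting atoms and their neighbours. O2 carries a formal negative charge and sits on S4, a positively charged sulfur. S4 also bears a phenyl ring with chlorines on both ortho carbons. Its third bond goes to a carbon of a fused two-ring system. A nitrogen of that system holds a second phenyl ring, and that ring carries a carboxylate. I call this whole molecule the substrate. C9 carries three hydrogens and Br6, and nothing else.

Which bonds change as drawn? O2-C9 forms. C9-Br6 breaks.

The change drawn is a halide displacement at carbon by an anion.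

What would the structures alone suggest? The forecaster reasoned that charge would have to separate in the gas phase. It expected little to stabilize the departing bromide. The forecaster judged the sulfur's oxygen to be a weak nucleophile. It thought the remote carboxylate would help only slightly. The forecaster assumed a strongly uphill step and expected a late transition state. It expected the carbon-bromine bond to be stretched well beyond its normal length. It also expected the forming oxygen-carbon bond to remain long compared with a finished bond.

Now I commit to the geometry. In the reactant I find C9-Br6 measuring 1.94 Å at the path's reactant end. The saddle point shows O2-C9 of length 1.79 Å and C9-Br6 at 2.60 Å in the transition structure. The product has O2-C9 at 1.47 Å at the path's end.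

For the forming bond, the blind guess of 1.92 Å for O2-C9 in the transition structure proved 0.13 Å too long.

The forecast of 2.52 Å for C9-Br6 ended up 0.08 Å too short.

I check the alignment at C9 next. The optimised structure has O2-C9-Br6 at 176° in the transition state.

Now I turn to the bonding: GFN2-xTB provided charges and Wiberg bond orders. The saddle point carries an O2-C9 bond order of 0.48 at the saddle point and a C9-Br6 bond order of 0.41. Beside them stands an S4-O2 bond order of 1.47.

Which partner gives electrons? The substrate has given up charge at the saddle point, and the bromomethane has taken up charge at the transition state.

That leaves the height of the step.

OrbMol v2 (a neural network potential) provided both energies and geometries.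

Numbers mean gas-phase free energy (low modes after Grimme, 298 K, 1 atm), counted from the complex of the two partners, except where stated.

For this step the computation yields a barrier of 36.8 kcal/mol. One starting conformer lies behind the barrier.

The blind forecast of 33.0 kcal/mol for the barrier ended up 3.8 kcal/mol too low. The potential mimics ωB97M-V with def2-TZVPD.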